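What can be read off before anything is computed? The drawings already say which groups sit on the atoms that must react. Take the azide `Fc1cccc([N:8]=[N+:5]=[N-:7])c1`: N8 carries the aryl ring, whose fluorine stands meta to that nitrogen, N5 is the central nitrogen, and N7 is the bare terminal nitrogen. The alkene `N#CC[CH:1]=[CH2:9]` has two unlike ends: C1 bears the cyanomethyl group and C9 is a methylene end. The cyano group sits one methylene away from C1.

Which bonds have to form? Each end of the azide must bond to one end of the alkene, and two pairings are possible. In `Fc1cccc([N:8]=[N+:5]=[N-:7])c1.N#CC[CH:1]=[CH2:9]>>N#CC[C@H:1]1[N:7]=[N:5][N:8](c2cccc(F)c2)[CH2:9]1`, N8-C9 forms and N7-C1 forms, giving `N#CC[C@@H]1CN(c2cccc(F)c2)N=N1`; this is the substituted carbon at terminal nitrogen path. In `Fc1cccc([N:8]=[N+:5]=[N-:7])c1.N#CC[CH:1]=[CH2:9]>>N#CC[C@H:1]1[N:8](c2cccc(F)c2)[N:5]=[N:7][CH2:9]1`, N8-C1 forms and N7-C9 forms, giving `N#CC[C@@H:1]1[CH2:9][N:7]=[N:5][N:8]1c1cccc(F)c1`; this is the substituted carbon at substituted nitrogen path. Both products hold a ring of five atoms, three nitrogens and two carbons. In both drawings N8-N5 drops to a single bond and C1-C9 drops to a single bond.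

Which pairing should come with the lower barrier? The forecaster reasoned that the methylene would insulate the cyano group and leave the alkene close to an ordinary terminal alkene. It reasoned that the alkene's occupied orbital and the azide's empty orbital would govern the meeting. The forecaster expected that the larger coefficient of that occupied orbital would lie on C9 and that the more electrophilic terminal nitrogen N7 would pair with it. That pairing would leave C1 to bond with the aryl-bearing N8. The forecaster judged that the substituted carbon at substituted nitrogen path would have the lower barrier.

For the energies that follow, unless something else is named, an energy here is an electronic energy at ωB97M-V/def2-TZVP on geometries from B3LYP-D3(BJ)/def2-SVP in the gas phase and a barrier is counted from the separated molecules. As for the barriers, the blind forecast that the substituted carbon at substituted nitrogen path would have the lower barrier does not hold: the barrier in electronic energy above the separated molecules at ωB97M-V/def2-TZVP//B3LYP-D3(BJ)/def2-SVP in the gas phase on the substituted carbon at terminal nitrogen path, 18.4 kcal/mol, and that on the substituted carbon at substituted nitrogen path, 18.3 kcal/mol, are about the same.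

What has to be known next is how far the new bonds have come at each saddle point. On both paths the reacting atoms form a ring of five atoms at the transition state. For that question the yardstick must be named: the bond orders are of Wiberg's kind, in the IAO basis, at B3LYP-D3(BJ)/def2-SVP. At the methylene end of the alkene, N8-C9 has covered 35% of the way to its product bond order at the transition state of the substituted carbon at terminal nitrogen path; at the cyanomethyl-bearing end, N7-C1 has covered 37% of the way to its product bond order. The rival pairing gets the same question. At the cyanomethyl-bearing end, N8-C1 has covered 33% of the way to its product bond order at the transition state of the substituted carbon at substituted nitrogen path; at the methylene end, N7-C9 has covered 41% of the way to its product bond order.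

Now the question that any pair of barriers invites: how wide is the gap between them? The barrier in electronic energy above the separated molecules at ωB97M-V/def2-TZVP//B3LYP-D3(BJ)/def2-SVP in the gas phase of the substituted carbon at substituted nitrogen path and that of the substituted carbon at terminal nitrogen path lie 0.1 kcal/mol apart, which counts as about the same. Can a name be put on either path? The substituted carbon at substituted nitrogen path and the substituted carbon at terminal nitrogen path lie too close to name a winner.

What, then, can be said of the two saddle points side by side? One test averages the shares of the two forming bonds: the mean share of their change in bond order that the two forming bonds have made at the transition state of the substituted carbon at terminal nitrogen path, 36%, and that at the transition state of the substituted carbon at substituted nitrogen path, 37%, are about the same. A second test asks how evenly the two forming bonds have moved on each path, and for that the measure is the synchronicity. On that measure, the synchronicity at the transition state of the substituted carbon at terminal nitrogen path, 0.97, is larger than that at the transition state of the substituted carbon at substituted nitrogen path, 0.89. And where do the saddle points stand along the way from reactants to products? The transition state is early in both paths.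

Two checks remain for a sceptic. How do the two reaction energies compare? The reaction energy in electronic energy between the separate, relaxed molecules of the two sides at ωB97M-V/def2-TZVP//B3LYP-D3(BJ)/def2-SVP in the gas phase on the substituted carbon at terminal nitrogen path, -31.4 kcal/mol, and that on the substituted carbon at substituted nitrogen path, -30.9 kcal/mol, are about the same. Last, the two barriers deserve a reading from the method that built the geometries: the barrier in electronic energy above the separated molecules at B3LYP-D3(BJ)/def2-SVP in the gas phase on the substituted carbon at terminal nitrogen path, 12.3 kcal/mol, and that on the substituted carbon at substituted nitrogen path, 12.0 kcal/mol, are about the same.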